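The question: in the ring formation `c1ccc([C:8]#[N+:5][S-:9])cc1.N#CC[CH:4]=[CH2:6]>>N#CC[C@@H:4]1[C:8](c2ccccc2)=[N:5][S:9][CH2:6]1` and in its three relatives with another group on C4, which quantity changes from member to member along with the barrier?

Two bonds have to be made, C8-C4 and S9-C6, and no bond has to be broken outright. C4-C6 is the double bond of the alkene and drops to a single bond, while C8-N5 is drawn triple in the reactant and double in the product. The partner common to all four members is `[S-:9][N+:5]#[C:8]c1ccccc1`, a chain of three atoms, C8, N5 and S9, with a phenyl group on C8, a positive formal charge on N5 and a negative formal charge on S9. The two ends of that chain, C8 and S9, become bonded to the two alkene carbons, C4 and C6. Every product carries a five-membered ring holding one nitrogen and one sulfur. The formal charges of the chain are absent from the drawn product, where N5 has a double bond to C8 and a single bond to S9.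

The members differ only in the group on C4, the alkene carbon with one hydrogen; C6 is an unsubstituted methylene end in all four. In each product the group stands on the ring carbon next to C8, and C6 is the ring carbon next to S9. Three kinds of attached atom can be read off the alkenes. The cyanomethyl partner `[CH2:6]=[CH:4]CC#N` and the methyl partner `[CH2:6]=[CH:4]C` join C4 through a saturated carbon, and the cyanomethyl group carries a cyano group on that carbon. The oxazol-2-yl partner `[CH2:6]=[CH:4]c1ncco1` joins C4 through a ring carbon lying between the ring oxygen and the ring nitrogen. The methylthio partner `[CH2:6]=[CH:4]SC` joins C4 through sulfur.

How high is the barrier in each case? The setting, unless another is named: electronic energy, ωB97M-V/def2-TZVP//B3LYP-D3(BJ)/def2-SVP, the gas phase, with a barrier measured from the separated molecules. The calculation arranges the members in rising order of the barrier in electronic energy above the separated molecules at ωB97M-V/def2-TZVP//B3LYP-D3(BJ)/def2-SVP in the gas phase: the oxazol-2-yl member, 6.9 kcal/mol; the cyanomethyl member, 9.3 kcal/mol; the methyl member, 10.7 kcal/mol, and the methylthio member, 11.1 kcal/mol, about the same. Together the members span a range of 4.2 kcal/mol between the lowest and the highest value of the barrier in electronic energy above the separated molecules at ωB97M-V/def2-TZVP//B3LYP-D3(BJ)/def2-SVP in the gas phase in the series.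

Other quantities can now be taken one at a time. Does the reaction energy go along with the barrier? Set side by side, the four reactions stand in rising order of the reaction energy in electronic energy between the separate, relaxed molecules of the two sides at ωB97M-V/def2-TZVP//B3LYP-D3(BJ)/def2-SVP in the gas phase: the cyanomethyl member, -52.1 kcal/mol, and the methyl member, -51.5 kcal/mol, about the same; the methylthio member, -50.3 kcal/mol; the oxazol-2-yl member, -48.8 kcal/mol.

Two further quantities concern the transition state itself. By bond order is meant the Wiberg bond order in the IAO basis, at B3LYP-D3(BJ)/def2-SVP. The transition state is early in all four members. How far has each new bond come there? C8-C4 has made 29% of its change in bond order at the transition state of the cyanomethyl member, and S9-C6 has made 32% of its change in bond order. S9-C6 and C8-C4 are about equally far along at the transition state of the cyanomethyl member. Turning to the oxazol-2-yl member, C8-C4 has made 29% of its change in bond order at the transition state of the oxazol-2-yl member, and S9-C6 has made 37% of its change in bond order. For the methylthio member, C8-C4 has made 29% of its change in bond order at the transition state of the methylthio member, and S9-C6 has made 30% of its change in bond order. S9-C6 and C8-C4 are about equally far along at the transition state of the methylthio member. For the methyl member, C8-C4 has made 29% of its change in bond order at the transition state of the methyl member, and S9-C6 has made 27% of its change in bond order.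

What remains is the geometry of the two new bonds at the saddle point. The optimised structures have C8-C4 at 2.26 Å at the transition state of the cyanomethyl member and C8-C4 at 2.30 Å at the transition state of the oxazol-2-yl member. The remaining two have C8-C4 at 2.28 Å at the transition state of the methylthio member and C8-C4 at 2.27 Å at the transition state of the methyl member. For the bond to sulfur, the calculation places the members in rising order of the length of S9-C6 at the transition state: the oxazol-2-yl member, 2.53 Å; the cyanomethyl member, 2.64 Å, and the methylthio member, 2.65 Å, about the same; the methyl member, 2.71 Å. Does the S9-C6 distance at the transition state go along with the barrier?

Among the four members, in every pair that differs in both, the lower barrier in electronic energy above the separated molecules at ωB97M-V/def2-TZVP//B3LYP-D3(BJ)/def2-SVP in the gas phase goes with the shorter S9-C6 distance at the transition state; in one further pair the barrier differs though that distance does not.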